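`CO[C:7](=O)[C@:9]1(C)[CH:4]=[CH:2][C:6](OC(F)(F)F)=[CH:8]1`

Start with the bonds at stake, C7-C8 and C7-C9, in `CO[C:7](=O)[C@:9]1(C)[CH:4]=[CH:2][C:6](OC(F)(F)F)=[CH:8]1>>CO[C:7](=O)[C@@H:8]1[C:9](C)=[CH:4][CH:2]=[C:6]1OC(F)(F)F`: C7-C9 breaks and C7-C8 forms, one bond of each kind. What does the drawing itself tell us? C7 is the carbonyl carbon of the ester group. In the reactant it is bonded to C9, the ring carbon that also bears the methyl group; in the product it is bonded to C8, the ring neighbour of C9, which keeps its hydrogen. The ring has five carbon atoms on both sides of the arrow. The trifluoromethoxy group stays on C6 throughout. The double bonds must shift as well: C9-C4 rises to a double bond, C6-C2 rises to a double bond, C8-C6 drops to a single bond and C2-C4 drops to a single bond.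

The step drawn here, read from left to right, is a [1,5]-sigmatropic shift of an acyl group around a cyclopentadiene ring.

What has to be known next? How high is the saddle point between these two structures? From which starting point is that height counted? And how far does the number move when the same geometries go to other levels? Any height needs its terms: the level is ωB97M-V/def2-TZVP//B3LYP-D3(BJ)/def2-SVP in the gas phase and the energies are given in electronic energy, unless something else is named; a barrier is counted from the reactant at its lowest located minimum.

On those terms, the calculation assigns the step a barrier above the reactant at its lowest located minimum, in electronic energy at ωB97M-V/def2-TZVP//B3LYP-D3(BJ)/def2-SVP in the gas phase that comes to 32.3 kcal/mol. A sceptic then asks about the zero. The path has a minimum of its own at its reactant end, and that minimum is a second place to count from. Counted from there, the step has a barrier above the minimum at the reactant end of the path, in electronic energy at ωB97M-V/def2-TZVP//B3LYP-D3(BJ)/def2-SVP in the gas phase that comes to 32.3 kcal/mol.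

The next thing to test is the level of theory, with every structure left untouched. With the saddle point and the minima on both sides kept as optimised at B3LYP-D3(BJ)/def2-SVP, the barrier in electronic energy above the reactant at its lowest located minimum in the gas phase comes to 29.0 kcal/mol at B3LYP-D3(BJ)/def2-SVP, 29.4 kcal/mol at B3LYP-D3(BJ)/6-31G(d), 31.9 kcal/mol at ωB97X-D/6-311+G(d,p) and 32.3 kcal/mol at ωB97M-V/def2-TZVP. What does each change amount to, measured against the level of the geometries themselves? Going from B3LYP-D3(BJ)/def2-SVP to B3LYP-D3(BJ)/6-31G(d)//B3LYP-D3(BJ)/def2-SVP, in electronic energy in the gas phase, moves the barrier, counted from the reactant at its lowest located minimum, by 0.4 kcal/mol, which counts as about the same. The second comparison uses another functional and another basis set. Going from B3LYP-D3(BJ)/def2-SVP to ωB97X-D/6-311+G(d,p)//B3LYP-D3(BJ)/def2-SVP, in electronic energy in the gas phase, raises the barrier, counted from the reactant at its lowest located minimum, by 2.9 kcal/mol.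

One question remains: where does the step lead?

The step has a -2.9 kcal/mol reaction energy between the minima at the two ends of the path, in electronic energy at B3LYP-D3(BJ)/def2-SVP in the gas phase.

The step also has a -1.0 kcal/mol reaction energy between the minima at the two ends of the path, in electronic energy at ωB97M-V/def2-TZVP//B3LYP-D3(BJ)/def2-SVP in the gas phase.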